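`COC(=O)[C:2]#[N+:8][N-:9]C.C/[CH:3]=[CH:1]\CC#N`

Two bonds have to be made, C2-C3 and N9-C1, and the drawing breaks none outright. A sceptic starts from that drawing and from nothing else: `COC(=O)[C:2]#[N+:8][N-:9]C.C/[CH:3]=[CH:1]\CC#N>>COC(=O)[C:2]1=[N:8][N:9](C)[C@H:1](CC#N)[C@@H:3]1C`.

Read the left side atom by atom. C2 carries the ester group and is drawn with a triple bond to N8. N8 bears the positive charge and is joined to N9. N9 bears the negative charge and a methyl group. So C2, N8 and N9 form a chain of three atoms, with C2 and N9 as its ends. The alkene offers two atoms: C3, which carries a methyl group, and C1, which carries a methylene group with the cyano group on it. C3-C1 is drawn double.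

Now the right side. C2 is bound to C3 and N9 to C1, so the chain of three and the pair close a ring of five atoms. C2-N8 is drawn double there, C3-C1 drops to a single bond, and the formal charges on N8 and N9 are gone. C1 and C3 are stereocentres in the drawn ring.

The step drawn here, read from left to right, is a 1,3-dipolar cycloaddition of a nitrile imine to an alkene.

Any height needs its terms fixed: unless something else is named, an energy here is an electronic energy at B3LYP-D3(BJ)/def2-SVP in the gas phase and a barrier is counted from the complex of the two partners. Any bond order needs its definition too: the bond orders are of Wiberg's kind, in the IAO basis.

How high is the pass between the complex and the ring? The calculation finds a barrier that comes to 8.8 kcal/mol in electronic energy above the complex of the two partners at B3LYP-D3(BJ)/def2-SVP in the gas phase. Beside it stands a barrier that comes to 12.0 kcal/mol in electronic energy above the complex of the two partners at ωB97M-V/def2-TZVP//B3LYP-D3(BJ)/def2-SVP in the gas phase.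

And where, on the stretch in which C2-C3 and N9-C1 change, does the transition state lie? 29% of the stretch of the path in which the bonds change lies before the transition state.

What position do the bond orders of C2-C3 and N9-C1 give it? The two forming bonds have made 23% of their change in bond order at the transition state, on average: by that measure (under 40% early, over 60% late) it is early; where it lies on the way, in per cent of the stretch, is another measure. The path runs in one stage.

Take nobody's word for C2-C3 and N9-C1: what are their distances and bond orders on the way? The point at 29% of the stretch of the path in which the bonds change has an electronic energy at B3LYP-D3(BJ)/def2-SVP in the gas phase of 8.8 kcal/mol above the complex of the two partners, with 2.23 Å for C2-C3 (bond order 0.27), 2.54 Å for N9-C1 (0.18).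

And what have C2-C3 and N9-C1 become toward the close of the stretch? The point at 97% of that stretch has an energy of -37.8 kcal/mol, with 1.54 Å for C2-C3 (bond order 0.96), 1.71 Å for N9-C1 (0.85). Yet at 97% of that stretch the path is not yet at its end: the energy there lies 20.3 kcal/mol above the minimum at the product end of the path. The calculation gives a -58.1 kcal/mol reaction energy in electronic energy between the minima at the two ends of the path at B3LYP-D3(BJ)/def2-SVP in the gas phase.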